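In `C/[C:5](C1OCCO1)=[S+:7]\[O-:6].FC(F)(F)[CH:8]=[CH2:4]>>C[C@:5]1(C2OCCO2)[S:7][O:6][C@H:8](C(F)(F)F)[CH2:4]1`, C5 carries a methyl group and a dioxolane ring, and it is doubly bonded to S7, which in turn holds O6. The other partner has the trifluoromethyl group on C8, and C4 is a bare methylene end. The new bond C5-C4 forms, and the new bond O6-C8 forms. C5-S7 drops to a single bond, and so does C4-C8. The product ring holds five atoms: C5, S7, O6, C8 and C4.

The step drawn here, read from left to right, is a 1,3-dipolar cycloaddition of a sulfine (a thiocarbonyl oxide) to an alkene.

How high should the climb be? The forecaster reasoned that the quaternary centre being built at C5 would cost energy. It thought that the alkene was only mildly activated.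

And how much should the whole step release? The forecaster expected a clear gain from trading two pi bonds for two sigma bonds. A weak sulfur-oxygen bond in the ring and a quaternary carbon next to sulfur should give part of that gain back.

Now the saddle point itself. What follows is electronic energy at ωB97M-V/def2-TZVP on geometries from B3LYP-D3(BJ)/def2-SVP in the gas phase wherever nothing else is named, with each barrier counted from the separated molecules. The calculation arrives at a barrier of 23.3 kcal/mol in electronic energy above the separated molecules at ωB97M-V/def2-TZVP//B3LYP-D3(BJ)/def2-SVP in the gas phase. The blind forecast of 16.0 kcal/mol for the barrier in electronic energy above the separated molecules at ωB97M-V/def2-TZVP//B3LYP-D3(BJ)/def2-SVP in the gas phase came out 7.3 kcal/mol too low.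

What happens to that figure when the molecules are allowed to vibrate? Zero-point energy is the vibrational energy that a molecule keeps even in its lowest state. With it included, the step has a barrier of 24.7 kcal/mol in electronic energy with zero-point energy above the separated molecules at ωB97M-V/def2-TZVP//B3LYP-D3(BJ)/def2-SVP in the gas phase. Enthalpy brings a barrier of 24.0 kcal/mol in enthalpy above the separated molecules at ωB97M-V/def2-TZVP//B3LYP-D3(BJ)/def2-SVP in the gas phase. Free energy is the next kind, and here the step shows a barrier of 38.4 kcal/mol in free energy (harmonic, 1 atm) above the separated molecules at ωB97M-V/def2-TZVP//B3LYP-D3(BJ)/def2-SVP in the gas phase. Treating the low modes after Grimme yields a barrier of 39.2 kcal/mol in free energy (low modes after Grimme, 1 atm) above the separated molecules at ωB97M-V/def2-TZVP//B3LYP-D3(BJ)/def2-SVP in the gas phase. Changing the standard state yields a barrier of 36.5 kcal/mol in free energy (harmonic, 1 M) above the separated molecules at ωB97M-V/def2-TZVP//B3LYP-D3(BJ)/def2-SVP in the gas phase. Both changes at once yield a barrier of 37.3 kcal/mol in free energy (low modes after Grimme, 1 M) above the separated molecules at ωB97M-V/def2-TZVP//B3LYP-D3(BJ)/def2-SVP in the gas phase.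

What does the choice of method do on unchanged geometries? With the saddle point and the minima on both sides kept as optimised at B3LYP-D3(BJ)/def2-SVP, the barrier in electronic energy above the separated molecules in the gas phase comes to 11.5 kcal/mol at B3LYP-D3(BJ)/def2-SVP, 17.5 kcal/mol at M06-2X/6-311+G(d,p), 23.5 kcal/mol at M06-2X/def2-TZVP, 11.5 kcal/mol at PBE0-D3(BJ)/def2-SVP and 23.3 kcal/mol at ωB97M-V/def2-TZVP. Taking the shifts one by one, going from B3LYP-D3(BJ)/def2-SVP to PBE0-D3(BJ)/def2-SVP//B3LYP-D3(BJ)/def2-SVP, in electronic energy in the gas phase, moves the barrier, counted from the separated molecules, by 0.0 kcal/mol, which counts as about the same. Next, going from B3LYP-D3(BJ)/def2-SVP to M06-2X/6-311+G(d,p)//B3LYP-D3(BJ)/def2-SVP, in electronic energy in the gas phase, raises the barrier, counted from the separated molecules, by 6.0 kcal/mol. Then, going from B3LYP-D3(BJ)/def2-SVP to M06-2X/def2-TZVP//B3LYP-D3(BJ)/def2-SVP, in electronic energy in the gas phase, raises the barrier, counted from the separated molecules, by 11.9 kcal/mol.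

Where does the step lead? The path ends with a reaction energy in electronic energy between the minima at the two ends of the path at ωB97M-V/def2-TZVP//B3LYP-D3(BJ)/def2-SVP in the gas phase that comes to -30.5 kcal/mol. The geometry's own method gives a reaction energy in electronic energy between the minima at the two ends of the path at B3LYP-D3(BJ)/def2-SVP in the gas phase that comes to -35.2 kcal/mol. The two sides show a reaction energy in electronic energy between the separate, relaxed molecules of the two sides at ωB97M-V/def2-TZVP//B3LYP-D3(BJ)/def2-SVP in the gas phase that comes to -37.7 kcal/mol. As to the energy of the whole step, the blind forecast of -30.0 kcal/mol for the reaction energy in electronic energy between the separate, relaxed molecules of the two sides at ωB97M-V/def2-TZVP//B3LYP-D3(BJ)/def2-SVP in the gas phase came out 7.7 kcal/mol too high.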